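`CC(C)(CC#N)[S:2]C.C[C:9](=[O:3])[O:5][OH:7]`

I start with what is drawn. Sulfur S2 carries a methyl group and a carbon that bears two methyl groups and a cyanomethyl arm. In the peracid, O7 carries H7 and is bonded to O5. O5 sits on C9, and C9 also holds a methyl group and a double bond to O3.

Here is the whole change: `CC(C)(CC#N)[S:2]C.C[C:9](=[O:3])[O:5][OH:7]>>CC(C)(CC#N)[S@@:2](C)=[O:7].C[C:9]([OH:3])=[O:5]`

I read off the bonds. S2-O7 forms and H7-O3 forms. O7-H7 breaks and O7-O5 breaks. C9-O3 drops to a single bond, and O5-C9 rises to a double bond. That makes two new bonds and two lost ones.

As drawn, from left to right, this step is an oxidation of a sulfide or thiophene at sulfur by a peracid.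

The barrier is computed for the neutral sulfide and the neutral peracid in the gas phase, so it gives no rate, and this step alone does not show how a sulfide compares with its sulfoxide.

Now my questions. How high is the barrier at the level where the structures were found? What does each other level give for this one saddle point? How far does each value stand from the first?

I fix the terms before any energy: the level is B3LYP-D3(BJ)/def2-SVP in the gas phase, the energies are given in electronic energy and a barrier is counted from the separated molecules, unless something else is named. The saddle point and the minima on both sides were optimised at B3LYP-D3(BJ)/def2-SVP, and every other level is a single point on those structures.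

I begin at home, where the step has a 2.5 kcal/mol barrier at B3LYP-D3(BJ)/def2-SVP in the gas phase, in electronic energy, above the separated molecules. The first single point brings a 3.1 kcal/mol barrier at B3LYP-D3(BJ)/6-31G(d)//B3LYP-D3(BJ)/def2-SVP in the gas phase, in electronic energy, above the separated molecules. The second one brings a 4.6 kcal/mol barrier at B3LYP-D3(BJ)/def2-TZVP//B3LYP-D3(BJ)/def2-SVP in the gas phase, in electronic energy, above the separated molecules. The third one brings a 16.9 kcal/mol barrier at M06-2X/6-31G(d)//B3LYP-D3(BJ)/def2-SVP in the gas phase, in electronic energy, above the separated molecules.

Next I want the two ends of the path. How do the products stand against the reactants? At home I write down a reaction energy of -32.7 kcal/mol at B3LYP-D3(BJ)/def2-SVP in the gas phase, in electronic energy, between the separate, relaxed molecules of the two sides. The first single point carries a reaction energy of -32.2 kcal/mol at B3LYP-D3(BJ)/6-31G(d)//B3LYP-D3(BJ)/def2-SVP in the gas phase, in electronic energy, between the separate, relaxed molecules of the two sides. The second one carries a reaction energy of -45.2 kcal/mol at B3LYP-D3(BJ)/def2-TZVP//B3LYP-D3(BJ)/def2-SVP in the gas phase, in electronic energy, between the separate, relaxed molecules of the two sides. The third one carries a reaction energy of -31.8 kcal/mol at M06-2X/6-31G(d)//B3LYP-D3(BJ)/def2-SVP in the gas phase, in electronic energy, between the separate, relaxed molecules of the two sides.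

Now I set each barrier against the home value, in the order I used.

From B3LYP-D3(BJ)/def2-SVP to B3LYP-D3(BJ)/6-31G(d)//B3LYP-D3(BJ)/def2-SVP the barrier, counted from the separated molecules, moves by 0.6 kcal/mol: the two values count as about the same; both barriers are in electronic energy in the gas phase.

From B3LYP-D3(BJ)/def2-SVP to B3LYP-D3(BJ)/def2-TZVP//B3LYP-D3(BJ)/def2-SVP the barrier, counted from the separated molecules, rises by 2.1 kcal/mol; both barriers are in electronic energy in the gas phase.

From B3LYP-D3(BJ)/def2-SVP to M06-2X/6-31G(d)//B3LYP-D3(BJ)/def2-SVP the barrier, counted from the separated molecules, rises by 14.4 kcal/mol; both barriers are in electronic energy in the gas phase.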